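Let us start with what stands on the board. The reactant is `COC/[CH:9]=[CH:4]/[O:7][CH2:8][CH:6]=[CH2:2]`, and we want to reach `COC[C@H:9]([CH2:2][CH:6]=[CH2:8])[CH:4]=[O:7]`. O7 is the ether oxygen in the middle. On one side it carries the vinyl pair C4 and C9, and C9 bears a methoxymethyl group. On the other side it carries the allyl chain, the methylene C8, then C6, then the terminal methylene C2, with nothing but hydrogens along it. The double bond between C9 and C4 is drawn trans.

Which bonds have to move? C9-C2 forms. O7-C8 breaks. C4-O7 rises to a double bond, and we get the aldehyde. C8-C6 rises to a double bond, C9-C4 drops to a single bond, and C6-C2 drops to a single bond. The reacting atoms make a ring of six at the transition state, and its shape is a chair.

What would somebody say who had only these drawings? The forecaster reasoned that a six-atom reorganisation of this kind should pass through a single cyclic transition state. It reasoned that the methoxymethyl group should neither speed nor slow the step by much, and that the open terminal carbon should take its new bond easily. With no strongly polarising group present, the forecaster expected the bond changes to stand near their middle at the top. The forecaster thought the oxygen lone pairs would support the developing carbonyl, so it expected the carbon-oxygen bond to give way before the carbon-carbon bond closes. For the height, the forecaster judged from parent-like ethers of this kind and expected the alkyl substituent to take a little off.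

Now we walk the path, and we need two conventions. For the energies, what follows is electronic energy at B3LYP-D3(BJ)/def2-SVP in the gas phase wherever nothing else is named, with each barrier counted from the minimum at the reactant end of the path. For the bonds, charges are IAO charges and bond orders are Wiberg bond orders in the IAO basis.

We begin at the reactant end and look at the two ends of the six-atom array, the gap between C9 and C2 and the ether link from O7 to C8: 3% into the stretch of the path in which the bonds change, the electronic energy at B3LYP-D3(BJ)/def2-SVP in the gas phase stands at 13.4 kcal/mol above the minimum at the reactant end of the path; C9-C2 is 2.66 Å long (bond order 0.05), O7-C8 is 1.48 Å long (0.88).

Where is the top? On our map, the transition state lies at 41% of the stretch of the path in which the bonds change. The climb to it comes out as a barrier of 26.0 kcal/mol in electronic energy above the minimum at the reactant end of the path at B3LYP-D3(BJ)/def2-SVP in the gas phase. On the same geometry the second method gives a barrier of 31.0 kcal/mol in electronic energy above the minimum at the reactant end of the path at ωB97M-V/def2-TZVP//B3LYP-D3(BJ)/def2-SVP in the gas phase. As to the height, the blind forecast of 27.0 kcal/mol for the barrier in electronic energy above the minimum at the reactant end of the path at B3LYP-D3(BJ)/def2-SVP in the gas phase was 1.0 kcal/mol too high, which counts as a hit. About the place of the saddle point, the blind forecast that the transition state would be central holds: judged by how far the bond changes have come, the transition state is central.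

How do the two bonds compare at that top? In the computed bond orders, at the transition state, O7-C8 is further along than C9-C2. O7-C8 reaches half of its change at 38% of the stretch of the path in which the bonds change, and C9-C2 reaches half of its change at 54% of that stretch. Concerning the sequence along the whole path, the blind forecast that O7-C8 would change before C9-C2 along the path has the numbers leaning in its favour: they put O7-C8 ahead, though not by enough on every measure for a firm call.

Next we go past the top toward the aldehyde and look at the same two distances again: 73% into the stretch of the path in which the bonds change, the electronic energy at B3LYP-D3(BJ)/def2-SVP in the gas phase stands at 14.4 kcal/mol above the minimum at the reactant end of the path; C9-C2 is 1.98 Å long (bond order 0.70), O7-C8 is 2.25 Å long (0.11).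

One question remains, whether anything interrupts the way across. The blind forecast that the path would run in one stage holds: the path runs in one stage.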